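`N#CC[N:5]=[N+:4]=[N-:6].FC(F)(F)c1ccc(C[C:9]#[CH:1])cc1`

The ring to watch has five atoms at the saddle point, N5, N4 and N6 from the azide chain and C9 and C1 from the triple bond, in the step `N#CC[N:5]=[N+:4]=[N-:6].FC(F)(F)c1ccc(C[C:9]#[CH:1])cc1>>N#CC[n:5]1[n:4][n:6][cH:1][c:9]1Cc1ccc(C(F)(F)F)cc1`. Take the left side as drawn. N5 carries the cyanomethyl group, N4 stands in the middle of the chain, and N6 is its open end. In the other partner, C1 is the terminal carbon with its hydrogen, and C9 carries the methylene group leading to the benzene ring with the trifluoromethyl group. Two bonds form, N5-C9 and N6-C1. The product is a five-membered ring of three nitrogens and two carbons, and the cyanomethyl group on N5 and the methylene arm on C9 end up on neighbouring ring atoms.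

The step drawn here, read from left to right, is a 1,3-dipolar cycloaddition of an azide to an alkyne.

As a synthetic chemist I want a number for the barrier of this step, and that number always comes with a level attached. The saddle point and the minima on both sides were optimised at B3LYP-D3(BJ)/def2-SVP, and every other level here is a single point on those structures. How high is the barrier at the level of the optimisation? How far does the number shift at each other level, and in which direction? What becomes of the reaction energy?

Unless something else is named, an energy here is an electronic energy at B3LYP-D3(BJ)/def2-SVP in the gas phase and a barrier is counted from the complex of the two partners. Closing the ring costs a barrier that comes to 19.7 kcal/mol above the complex of the two partners, in electronic energy at B3LYP-D3(BJ)/def2-SVP in the gas phase. The step as a whole comes to a reaction energy of -67.5 kcal/mol between the minima at the two ends of the path, in electronic energy at B3LYP-D3(BJ)/def2-SVP in the gas phase.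

What becomes of these two numbers with a second basis set? The next level to try is B3LYP-D3(BJ)/def2-TZVP. Here the climb to the saddle point stands at a barrier that comes to 21.7 kcal/mol above the complex of the two partners, in electronic energy at B3LYP-D3(BJ)/def2-TZVP//B3LYP-D3(BJ)/def2-SVP in the gas phase. The step as a whole comes to a reaction energy of -61.5 kcal/mol between the minima at the two ends of the path, in electronic energy at B3LYP-D3(BJ)/def2-TZVP//B3LYP-D3(BJ)/def2-SVP in the gas phase. Set against B3LYP-D3(BJ)/def2-SVP, B3LYP-D3(BJ)/def2-TZVP//B3LYP-D3(BJ)/def2-SVP raises the barrier, counted from the complex of the two partners, by 2.0 kcal/mol; both barriers are in electronic energy in the gas phase.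

And with a second functional on the first basis set? That level is PBE0-D3(BJ)/def2-SVP. The climb now stands at a barrier that comes to 19.1 kcal/mol above the complex of the two partners, in electronic energy at PBE0-D3(BJ)/def2-SVP//B3LYP-D3(BJ)/def2-SVP in the gas phase. For the step as a whole the calculation has a reaction energy of -77.3 kcal/mol between the minima at the two ends of the path, in electronic energy at PBE0-D3(BJ)/def2-SVP//B3LYP-D3(BJ)/def2-SVP in the gas phase. Set against B3LYP-D3(BJ)/def2-SVP, PBE0-D3(BJ)/def2-SVP//B3LYP-D3(BJ)/def2-SVP moves the barrier, counted from the complex of the two partners, by 0.6 kcal/mol: the two values count as about the same; both barriers are in electronic energy in the gas phase.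

And with one more functional, again on the first basis set? Here the climb stands at a barrier that comes to 23.1 kcal/mol above the complex of the two partners, in electronic energy at ωB97X-D/def2-SVP//B3LYP-D3(BJ)/def2-SVP in the gas phase. For the step as a whole there is a reaction energy of -74.9 kcal/mol between the minima at the two ends of the path, in electronic energy at ωB97X-D/def2-SVP//B3LYP-D3(BJ)/def2-SVP in the gas phase. Set against B3LYP-D3(BJ)/def2-SVP, ωB97X-D/def2-SVP//B3LYP-D3(BJ)/def2-SVP raises the barrier, counted from the complex of the two partners, by 3.4 kcal/mol; both barriers are in electronic energy in the gas phase.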